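Which bonds change in `Clc1ccccc1CC[S@H+:4][SiH2-:9]>>Clc1ccccc1CC[S:4][SiH3:9]`, where does its transition state lie, and how high is its barrier?

Si9-H4 has to form and S4-H4 has to break, so H4 moves from S4 to Si9. The step drawn here, read from left to right, is a shift of a hydrogen from sulfur to silicon in the Lewis adduct of a silylene with a single thiol molecule, the second half of the insertion into the S-H bond, computed in the gas phase. In the reactant, S4 carries H4, Si9 and a two-carbon chain that ends in a benzene ring with chlorine on the neighbouring ring carbon. Si9 carries two further hydrogens, and these stay in place. The two reacting heavy atoms remain bonded in both drawings.

How long are the two bonds at the transition state? The calculation starts from S4-H4 at 1.36 Å at the reactant end of the path. Next along the path come lengths of 1.67 Å for Si9-H4 and 1.62 Å for S4-H4 at the transition state, and then Si9-H4 at 1.49 Å at the product end of the path.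

Has one of the two bonds come further than the other? To judge this, by bond order is meant the Wiberg bond order in the IAO basis, by charge the IAO charge, at B3LYP-D3(BJ)/def2-SVP. The saddle point has Si9-H4 with a bond order of 0.52 at the transition state and S4-H4 with a bond order of 0.45. The link between the two heavy atoms, drawn alike on both sides, shows Si9-S4 with a bond order of 0.80. At the transition state, Si9-H4 and S4-H4 are about equally far along, and the two forming and breaking bonds have made 56% of their change in bond order on average at the transition state.

Where between reactant and product does this structure lie, and does anything happen in separate stages? The saddle point is central, and the path runs in one stage.

The drawing puts a formal positive charge on S4 and a formal negative charge on Si9, and the product has neither. How does the computed charge on these atoms move on the way to the saddle point? The starting structure has a charge of -0.07 e on Si9 at the reactant end of the path and a charge of 0.21 e on S4. Next come a charge of 0.17 e on Si9 at the transition state and a charge of -0.03 e on S4. The migrating hydrogen shows a charge of 0.10 e on H4 at the reactant end of the path, then a charge of 0.06 e on H4 at the transition state.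

How high is the climb? Turning to energies, here the level is ωB97M-V/def2-TZVP//B3LYP-D3(BJ)/def2-SVP in the gas phase, energies are told in electronic energy and a barrier is measured from the minimum at the reactant end of the path, save where something else is named. The calculation gives an 18.1 kcal/mol barrier above the minimum at the reactant end of the path, in electronic energy at ωB97M-V/def2-TZVP//B3LYP-D3(BJ)/def2-SVP in the gas phase.

Where does the step end? The computed path finishes with a -45.4 kcal/mol reaction energy between the minima at the two ends of the path, in electronic energy at ωB97M-V/def2-TZVP//B3LYP-D3(BJ)/def2-SVP in the gas phase.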